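Start with what hangs on the reacting atoms. In the nitrone `C/[N+:3]([O-:5])=[CH:8]/C#N`, C8 carries a hydrogen and the cyano group and is double-bonded to N3, which carries a methyl group and O5. Formal charges stand on those two atoms, positive on N3 and negative on O5. In the imine `C/[N:7]=[CH:4]/CC(F)(F)F`, N7 carries a methyl group, and C4 carries a hydrogen and a methylene that leads on to the trifluoromethyl group. Two bonds form, C8-N7 and O5-C4, and the double bonds C8-N3 and N7-C4 each drop to a single bond. The product `C[N:3]1[O:5][C@H:4](CC(F)(F)F)[N:7](C)[C@@H:8]1C#N` has a five-membered ring of N3, O5, C4, N7 and C8.

As drawn, from left to right, this step is a 1,3-dipolar cycloaddition of a nitrone to an imine.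

The transition state in the calculation has a ring of five reacting atoms and is endo, with the methyl group on N7 pointing to the side of N3, the middle atom of the dipole. How high is the climb to that saddle point? From where is it counted, and how far does the figure move with the method?

One convention comes first: the setting, unless another is named: electronic energy, ωB97M-V/def2-TZVP//B3LYP-D3(BJ)/def2-SVP, the gas phase, with a barrier measured from the separated molecules. On that count the step has a barrier of 13.2 kcal/mol above the separated molecules, in electronic energy at ωB97M-V/def2-TZVP//B3LYP-D3(BJ)/def2-SVP in the gas phase.

The two partners can also meet and sit as a complex, and the count can start there. The same saddle point then stands at a barrier of 19.9 kcal/mol above the complex of the two partners, in electronic energy at ωB97M-V/def2-TZVP//B3LYP-D3(BJ)/def2-SVP in the gas phase. How far apart do the two starting points lie? Counted from the complex of the two partners the barrier in electronic energy at B3LYP-D3(BJ)/def2-SVP in the gas phase is 8.8 kcal/mol higher than counted from the separated molecules. One caution: in a basis of this size each partner borrows the other's basis functions once the two are close, which lowers the complex and the transition state by a few kcal/mol against the separated molecules (basis-set superposition).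

Now the method used for the energy. Level after level on the same structures (the saddle point and the minima on both sides, from B3LYP-D3(BJ)/def2-SVP), the barrier in electronic energy above the separated molecules in the gas phase reads 10.2 kcal/mol at B3LYP-D3(BJ)/def2-SVP, 13.1 kcal/mol at PBE0-D3(BJ)/def2-TZVP, 14.3 kcal/mol at ωB97X-D/6-311+G(d,p) and 13.2 kcal/mol at ωB97M-V/def2-TZVP. Taken one at a time, going from B3LYP-D3(BJ)/def2-SVP to PBE0-D3(BJ)/def2-TZVP//B3LYP-D3(BJ)/def2-SVP, in electronic energy in the gas phase, raises the barrier, counted from the separated molecules, by 2.9 kcal/mol. Likewise, going from B3LYP-D3(BJ)/def2-SVP to ωB97X-D/6-311+G(d,p)//B3LYP-D3(BJ)/def2-SVP, in electronic energy in the gas phase, raises the barrier, counted from the separated molecules, by 4.1 kcal/mol.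

The last thing varied is the surroundings. Going from the gas phase to a conductor-like polarizable continuum model of acetonitrile at B3LYP-D3(BJ)/def2-SVP, in electronic energy, raises the barrier, counted from the separated molecules, by 3.6 kcal/mol, and going from the gas phase to the SMD (solvation model based on density) continuum model of acetonitrile at B3LYP-D3(BJ)/def2-SVP, in electronic energy, raises the barrier, counted from the separated molecules, by 3.2 kcal/mol. For the other solvent, going from the gas phase to a conductor-like polarizable continuum model of toluene at B3LYP-D3(BJ)/def2-SVP, in electronic energy, raises the barrier, counted from the separated molecules, by 2.0 kcal/mol, and going from the gas phase to the SMD (solvation model based on density) continuum model of toluene at B3LYP-D3(BJ)/def2-SVP, in electronic energy, raises the barrier, counted from the separated molecules, by 2.2 kcal/mol.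

Where does the step lead? The path ends with a reaction energy that comes to -17.0 kcal/mol between the minima at the two ends of the path, in electronic energy at ωB97M-V/def2-TZVP//B3LYP-D3(BJ)/def2-SVP in the gas phase. The geometry's own method gives a reaction energy that comes to -10.0 kcal/mol between the minima at the two ends of the path, in electronic energy at B3LYP-D3(BJ)/def2-SVP in the gas phase.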